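`C/[N+:5]([O-:7])=[CH:2]/C1CC1.FC(F)C[C:3]#[CH:6]>>C[N:5]1[O:7][C:3](CC(F)F)=[CH:6][C@@H:2]1C1CC1`

`C=C/[CH:2]=[N+:5](/C)[O-:7].FC(F)C[C:3]#[CH:6]>>C=C[C@@H:2]1[N:5](C)[O:7][C:3](CC(F)F)=[CH:6]1`

The pair shown is made of two reactions of a single class: from left to right as drawn, a 1,3-dipolar cycloaddition of a nitrone to an alkyne each time.

Single change between the two: the group on C2, a cyclopropyl ring in the cyclopropyl member and a vinyl group in the vinyl member. Left-hand side, each member: a nitrone and an alkyne as two separate molecules. In the nitrone, C2 is double-bonded to N5, and N5 carries a methyl group and O7, with a positive formal charge on N5 and a negative one on O7. The alkyne is terminal: C6 is the end carbon with its hydrogen, C3 the inner carbon carrying the difluoroethyl chain, and the two share a triple bond. Right-hand side, each member: one molecule with a five-membered ring of C2, N5, O7, C3 and C6, and no formal charges. New on this side: C2-C6 forms and O7-C3 forms. Gone from the left-hand side: the double bond C2-N5 drops to a single bond, and the triple bond C6-C3 drops to a double bond. The changed group sits directly on C2 on both sides, an atom whose bonds change. On the left, C2 is the carbon end of the nitrone; on the right, it is the ring carbon between N5 and C6, drawn as a stereocentre.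

The same structures, those optimised at B3LYP-D3(BJ)/def2-SVP, are used at both levels; a difference of 1.0 kcal/mol or less is too close to call; above that, the lower reaction energy is the more negative or less positive one; both reaction energies are defined alike: the difference between the separate, relaxed molecules of the two sides, with the left-hand side subtracted; the reaction energies compared are electronic ones, for the gas phase.

At B3LYP-D3(BJ)/def2-SVP the reaction energy of the cyclopropyl member is -51.3 kcal/mol and that of the vinyl member -44.6 kcal/mol; the two differ by 6.7 kcal/mol, with the cyclopropyl member the lower.

At ωB97M-V/def2-TZVP, -51.7 kcal/mol is computed as the reaction energy of the cyclopropyl member, -47.5 kcal/mol as that of the vinyl member; the difference comes to 4.2 kcal/mol, and the lower value belongs to the cyclopropyl member.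

On paper, the vinyl member's reaction forwards and the cyclopropyl member's backwards add up to an exchange, whose energy is the vinyl member's reaction energy less the cyclopropyl member's.

On going from B3LYP-D3(BJ)/def2-SVP to ωB97M-V/def2-TZVP the reaction energy of the cyclopropyl member shifts by -0.4 kcal/mol, the one of the vinyl member by -2.9 kcal/mol: the difference goes from +6.7 kcal/mol to +4.2 kcal/mol, a change of 2.5 kcal/mol.

For 293 pairs from 297 reactions of the class, 0.7 kcal/mol is the median size of a difference's change, 0.9 kcal/mol that of a reaction energy's shift; in eight pairs out of ten the change is 1.9 kcal/mol or less; of 188 pairs with a lower member at B3LYP-D3(BJ)/def2-SVP, that member is still the lower at ωB97M-V/def2-TZVP in 174, the other one in none, and the call is too close in 14; this pair was itself counted.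

Given a further pair from this class, the difference at B3LYP-D3(BJ)/def2-SVP serves as the estimate at ωB97M-V/def2-TZVP, to within 1.9 kcal/mol eight times out of ten; of the 188 ranked pairs the ranking survives in 174; one reaction energy alone shifts by 0.9 kcal/mol in the median, more than the 0.7 kcal/mol of a difference but short of double; the 1.9 kcal/mol reflects how the differences scatter, not how accurate either level is.

In this pair the difference changes by 2.5 kcal/mol, outside the rule's 1.9 kcal/mol; and the cyclopropyl member keeps the lower reaction energy from B3LYP-D3(BJ)/def2-SVP to ωB97M-V/def2-TZVP.

How often such an estimate holds was counted on some computed cases of the class; for further cases it may hold less often.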